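`C[N+:5](C)(/C=[C-:4]/N)[CH3:6]`

Make C6-C4, break C6-N5: `C[N+:5](C)(/C=[C-:4]/N)[CH3:6]>>C[N:5](C)/C=[C:4](/N)[CH3:6]`. In this step a carbon-carbon bond forms and a carbon-nitrogen bond breaks; the steps of its class, steps that start from one molecule, taken from a public data set and computed anew, all share this pattern of bonds between the same elements. In the steps of one class the same bonds change and the same ones share an atom; the members have at most 10 non-hydrogen atoms.

The reactant is one molecule, neutral overall, with two formal charges in it. N5 is a quaternary nitrogen with the positive charge, bonded to three methyl groups and to a vinyl carbon. C6 is one of those three methyl carbons; the other two carry no label. The vinyl carbon has one hydrogen and a double bond to C4. C4 has the negative charge, no hydrogen, and two neighbours: the vinyl carbon and a primary amino group. As drawn, the amino group and N5 stand trans across the double bond. N5 and C4 are both bonded to the vinyl carbon, and C6 starts out on N5. New in the product is the C6-C4 bond: C4 now bears a methyl group beside its amino group and its double bond, and it has no formal charge. N5 is now a neutral tertiary amine nitrogen, bonded to two methyl groups and the vinyl carbon.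

Both barriers are electronic energies in the gas phase, counted from the minimum at the reactant end of the path, on geometries from B3LYP-D3(BJ)/def2-SVP. This step's barrier is 42.5 kcal/mol at M06-2X/def2-TZVP and 41.6 kcal/mol at ωB97M-V/def2-TZVP: it moves by -0.9 kcal/mol. Over 155 steps of the class, computed alike, that change has a median of -0.4 kcal/mol; its middle eight tenths run from -1.3 kcal/mol to +1.2 kcal/mol: this step lies inside that span. The class's median move is small, -0.4 kcal/mol, so it is the allowance that counts; take the barrier at M06-2X/def2-TZVP of a next step computed alike and add the median of its class; the barrier at ωB97M-V/def2-TZVP should lie within 1.6 kcal/mol of that: in the class itself that held for eight of ten or more of the steps. This step itself: 42.5 kcal/mol at M06-2X/def2-TZVP against 41.6 kcal/mol at ωB97M-V/def2-TZVP, 0.9 kcal/mol apart; with the median added 42.1 kcal/mol, 0.5 kcal/mol apart: within the allowance. This step belongs to the 155 steps counted.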